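The drawn structure is `c1cc2c(OCCO2)c(C(NCC2CCN(CC2)CCCS(=O)(=O)[N:3]2[CH2:2][CH2:4][NH:6][CH2:5][CH2:7]2)=O)c1`. Start at the benzene ring, which is fused to a second ring holding an ethylene bridge between oxygen atoms, and which carries an amide carbonyl on the carbon beside one of those oxygens. The amide nitrogen leads through a methylene group to a piperidine ring, and the nitrogen of that ring bears a propane chain ending at a sulfonyl group. The sulfur of this group is bonded to N3, the entry into the ring labelled C7-C5-N6-C4-C2-N3. The motion is a piperazine ring passing out of its chair. N3 holds the sulfonyl group, while N6, across the ring from it, holds H6. The piperidine, the amide and the fused rings all hang from the chain behind N3, away from the moving ring. The source of energies and structures is a neural network potential named OrbMol v2. The drawing leaves several things open. Which chair starts the motion, and where does H6 stand in it? What shape does the ring reach at the end of the step? Does N3 change its geometry along the way, and does N6 follow it? What does the step cost in energy? The chair is the one in which H6 on N6 is axial. The two minima are a chair and a twist-boat. At the top of the barrier the total of the bond angles around N3 comes to 360°; it is about 355° in the chair and about 350° in the twist-boat. The angle sum at N6 moves from about 330° through 330° at the top of the barrier to about 330°. The potential imitates ωB97M-V in def2-TZVPD. All the energies below come from this one treatment of the molecule. Gas-phase electronic energy is meant, measured from the starting form. The chair reaches the twist-boat over a barrier of 7.9 kcal/mol. The path was followed from a single starting conformer. The step ends 3.8 kcal/mol above its start. The twist-boat faces 4.1 kcal/mol for the reverse step. The step ends short of the opposite chair, which was left out.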